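Methyl groups sit on two of the four reacting atoms in `C[C@@H:1]1[CH2:3][C@H:8](C)[CH2:2]1>>C[CH:8]=[CH2:3].C[CH:1]=[CH2:2]`. What changes in this step is this: two carbon-carbon bonds break and two carbon-carbon single bonds become double bonds; the class of this step holds steps that start from one molecule, taken from two public data sets and computed anew, that share one pattern of such changes with it. The sorting looks at the changing bonds and at which of them share an atom, at nothing beyond in the molecule; the members hold up to 10 non-hydrogen atoms.

The reactant is a dimethylcyclobutane: a saturated ring of four carbon atoms with two methyl groups as its only substituents. Read round the ring, the atoms run C1, C3, C8, C2 and back to C1. C1 and C8 each carry a methyl group and one hydrogen, and both are drawn as stereocentres with a defined configuration. C2 and C3 are methylene carbons, each with two hydrogens, and each of them is bonded to both C1 and C8. C1 and C8 share no bond, and neither do C2 and C3. Among the four ring bonds, C8-C2 breaks and C3-C1 breaks; these two stand opposite each other in the ring. C8-C3 rises to a double bond, and C1-C2 rises to a double bond in the same step. At the saddle point the reacting atoms C1, C2, C3 and C8 form a ring of four atoms. The products are two molecules of propene, and neither holds a ring. In one, C8 is a doubly bonded carbon bearing a methyl group and one hydrogen, with C3 as the methylene end; in the other, C1 bears the same groups, with C2 as the methylene end. Neither C1 nor C8 is a stereocentre in the products.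

The two barriers are taken from the minimum at the reactant end of the path; one level serves throughout, B3LYP-D3(BJ)/def2-SVP in the gas phase, for geometries and harmonic frequencies too; in this class one molecule passes through the saddle point. Zero-point energy is what a molecule's vibrations keep at absolute zero; a barrier takes in its change from starting point to saddle point. This step's barrier: 95.2 kcal/mol in electronic energy, 90.9 kcal/mol with zero-point energy; the correction is -4.3 kcal/mol. Four in five of 63 counted steps of the class show a correction from -4.4 kcal/mol to -2.0 kcal/mol, median -3.1 kcal/mol; this step's correction lies inside that range. An estimate for a further step of the class: its electronic barrier with 3.1 kcal/mol taken off, give or take 1.3 kcal/mol; at least four counted steps in five bear that out. Here: 92.1 kcal/mol with the median correction, 90.9 kcal/mol by the calculation: 1.2 kcal/mol apart, inside the margin.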